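Two bonds have to break in `C[C:7]1(C)[N:9]=[N:6][C:2](CCC#N)(CCC#N)[S:8]1>>C[C:7](C)=[S+:8][C-:2](CCC#N)CCC#N.[N:9]#[N:6]`: C7-N9 and N6-C2. The step drawn here, read from left to right, is a loss of dinitrogen from a 2,5-dihydro-1,3,4-thiadiazole to a reactive thiocarbonyl ylide, which goes on to a thiirane in the Barton-Kellogg olefination.

Now the reactant. It is a five-membered ring, and going round it gives C7, N9, N6, C2 and S8, with S8 closing back onto C7. N9 and N6 are the two ring nitrogens, joined by a double bond, the one multiple bond in the ring. S8 is the ring sulfur and stands between the two ring carbons. C7 carries two methyl groups. C2 carries two identical chains, each made of two methylene units and capped by a cyano group, which puts the cyano carbon third along the chain from C2. Each ring carbon has four bonds to non-hydrogen atoms and bears no hydrogen. All formal charges in the reactant are zero.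

Cutting C7-N9 and N6-C2 takes the N9-N6 unit out of the ring and opens it. That unit leaves as dinitrogen, with a triple bond between N9 and N6. The other product is an open chain with C7, S8 and C2 in a row. In it, C7-S8 rises to a double bond, S8 bears a formal positive charge, and C2 bears a formal negative charge and has three neighbours.

Gas phase, electronic energies, barriers from the reactant at its lowest located minimum; the geometries come from B3LYP-D3(BJ)/def2-SVP. 30.4 kcal/mol at B3LYP-D3(BJ)/def2-SVP, 36.0 kcal/mol at ωB97M-V/def2-TZVP: this step's barrier moves by +5.6 kcal/mol between the two. Computed alike, 36 steps of its class show a median move of +4.7 kcal/mol; the middle eight tenths reach from +2.7 kcal/mol to +5.6 kcal/mol: this step lies at the upper edge of that span. For a next step of this class computed alike, add the class's median to its barrier at B3LYP-D3(BJ)/def2-SVP and allow 2.0 kcal/mol either way for the barrier at ωB97M-V/def2-TZVP: eight of ten or more of the counted steps lay inside. With no median added, this step's two barriers, 30.4 kcal/mol and 36.0 kcal/mol, are 5.6 kcal/mol apart; adding the median gives 35.1 kcal/mol and leaves 0.9 kcal/mol: within the allowance. This step is one of the 36 steps counted.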